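`C/[C:3](c1ccccc1Cl)=[S+:8]\[O-:1].N#C[C:7]#[C:4]C#N>>C[C@:3]1(c2ccccc2Cl)[S:8][O:1][C:4](C#N)=[C:7]1C#N`

`C/[C:3](c1c(F)c(F)c(F)c(F)c1F)=[S+:8]\[O-:1].N#C[C:7]#[C:4]C#N>>C[C@@:3]1(c2c(F)c(F)c(F)c(F)c2F)[S:8][O:1][C:4](C#N)=[C:7]1C#N`

The two reactions drawn here belong to one class: read from left to right, each is a 1,3-dipolar cycloaddition of a sulfine (a thiocarbonyl oxide) to an alkyne.

The single change between the two structures is the aryl group on C3. The 2-chlorophenyl member has a benzene ring with one chlorine on the carbon next to the point of attachment, and the pentafluorophenyl member has a benzene ring with fluorine on all five remaining carbons. This group stands directly on an atom that gains a bond. The rest of each sulfine is drawn alike: C3 also bears a methyl group and is double-bonded to S8, and S8, with a formal positive charge, is bonded to O1, with a formal negative charge. The alkyne is the same in both reactions: C7 and C4 are joined by a triple bond, and each bears a cyano group. In both reactions two bonds form: C3-C7 joins the carbon end of the sulfine to one alkyne carbon, and O1-C4 joins its oxygen end to the other. No bond breaks as drawn. C3-S8 drops to a single bond, and C7-C4 drops to a double bond. Each product is a neutral five-membered ring running through C3, S8, O1, C4 and C7, with a cyano group on each carbon of the ring double bond. In each product C3 is a saturated ring carbon carrying the methyl group and the aryl group; it is a stereocentre, drawn as one enantiomer.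

Every barrier below is computed at B3LYP-D3(BJ)/def2-SVP in the gas phase; two barriers that lie 1.0 kcal/mol or less apart count as too close to call; the two barriers have the same kind of zero: the separated molecules; one set of geometries, from B3LYP-D3(BJ)/def2-SVP, serves both kinds of energy, and the harmonic frequencies come from there too; the free energies are for 298.15 K, each molecule taken as an ideal gas at 1 atm; the free energy, unlike the electronic energy, counts that two separate molecules give up free motion to reach one saddle point. In electronic energy the calculation gives 7.0 kcal/mol for the 2-chlorophenyl member and 8.8 kcal/mol for the pentafluorophenyl member; the gap is 1.8 kcal/mol, and the lower barrier is the 2-chlorophenyl member's. The 2-chlorophenyl member comes to a barrier of 19.7 kcal/mol in free energy, the pentafluorophenyl member to one of 21.5 kcal/mol; the 2-chlorophenyl member's is the lower by 1.8 kcal/mol. Going from electronic energy to free energy, the barrier of the 2-chlorophenyl member moves by +12.7 kcal/mol, that of the pentafluorophenyl member by +12.7 kcal/mol: taken as the pentafluorophenyl member's barrier less the 2-chlorophenyl member's, the gap is +1.8 kcal/mol before the change and after, the same to the tenth. For the 613 pairs counted in this class, which 496 reactions make up, barriers move by 13.5 kcal/mol in the median, gaps by 0.4 kcal/mol, each taken without its sign; in eight of ten pairs the gap moves by 0.8 kcal/mol at most; of the 310 pairs whose gap is called in electronic energy, the order in free energy is the same in 245, the reverse in none and too close to call in 65; this pair is among those counted. Turning to a further pair of the class, carry the gap over from electronic energy to free energy unchanged and allow 0.8 kcal/mol, which covers eight cases of ten; a barrier by itself moves by 13.5 kcal/mol in the median, at least twice as far as a gap (0.4 kcal/mol); none of these numbers says how accurate the harmonic treatment is. This pair's gap moves by 0.0 kcal/mol, within the allowance of 0.8 kcal/mol; the pair's order holds: the 2-chlorophenyl member has the lower barrier in electronic energy and in free energy.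

How often such an estimate holds was counted on some computed cases of the class; for further cases it may hold less often.

The def2-SVP basis is too small for the bonds of oxidised sulfur. Outside that comparison, on the same geometries, the more reliable ωB97M-V/def2-TZVP gives electronic barriers of 15.3 kcal/mol for the 2-chlorophenyl member and 18.1 kcal/mol for the pentafluorophenyl member.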